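`C/[C:4]([CH3:7])=[CH:8]/[CH:9]=[N:2]/c1ccc(C(F)(F)F)cc1>>C[C:4](=[CH2:7])/[CH:8]=[CH:9]\[NH:2]c1ccc(C(F)(F)F)cc1`

`C/[C:4]([CH3:7])=[CH:8]/[CH:9]=[N:2]/C1CC1>>C[C:4](=[CH2:7])/[CH:8]=[CH:9]\[NH:2]C1CC1`

Each of the two reactions drawn here, read from left to right, is a [1,5] sigmatropic shift of hydrogen from a methyl group, cis to the imine carbon and facing the lone pair of nitrogen, to the nitrogen of a 1-azadiene, giving a dienamine.

The one change between the two structures is the group on N2: the 4-(trifluoromethyl)phenyl member carries an aryl ring there, and the cyclopropyl member carries a cyclopropyl ring. The rest of the drawing is identical. The aryl group is a benzene ring with a trifluoromethyl group on the carbon opposite its point of attachment. The cyclopropyl group is a saturated ring of three carbons.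

Each starting material is an imine conjugated to an alkene: N2 is double-bonded to C9, C9 is joined to C8, and C8 is double-bonded to C4, which bears two methyl groups. One of those methyl groups is C7, and it holds the hydrogen H7.

The bond changes are the same in both members. The H7-C7 bond breaks and the H7-N2 bond forms. In the same step, C7-C4 rises to a double bond, C4-C8 drops to a single bond, C8-C9 rises to a double bond and C9-N2 drops to a single bond.

The changed group is bonded directly to N2, an atom that gains a bond to the former H7. The trifluoromethyl group of the aryl ring lies further off, on the far side of that ring.

Each product is a dienamine with a terminal methylene at C7 and a methyl group still on C4. Its N2 is an amine nitrogen bearing the former H7 and the changed group. As drawn, C4 and N2 are cis on the C8-C9 double bond.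

Both members' barriers are counted from the reactant at its lowest located minimum; both levels use one set of geometries, optimised at B3LYP-D3(BJ)/def2-SVP; two barriers that lie 1.0 kcal/mol or less apart count as too close to call; the barriers are given in electronic energy, in the gas phase.

For the 4-(trifluoromethyl)phenyl member the barrier at B3LYP-D3(BJ)/def2-SVP is 25.0 kcal/mol, for the cyclopropyl member it is 28.6 kcal/mol, a gap of 3.6 kcal/mol with the 4-(trifluoromethyl)phenyl member as the lower.

At ωB97M-V/def2-TZVP the calculation gives 29.0 kcal/mol for the 4-(trifluoromethyl)phenyl member and 32.4 kcal/mol for the cyclopropyl member; between the two lies a gap of 3.4 kcal/mol, the 4-(trifluoromethyl)phenyl member being the lower.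

The change from B3LYP-D3(BJ)/def2-SVP to ωB97M-V/def2-TZVP moves the 4-(trifluoromethyl)phenyl member's barrier by +4.0 kcal/mol and the cyclopropyl member's by +3.8 kcal/mol; with its sign, as the cyclopropyl member's barrier less the 4-(trifluoromethyl)phenyl member's, the gap reads +3.6 kcal/mol and then +3.4 kcal/mol: a move of 0.2 kcal/mol.

Over 59 counted pairs, made of 47 reactions of this class, 3.9 kcal/mol is the median size of a barrier's move and 0.3 kcal/mol that of a gap's; eight of ten gaps move by 0.8 kcal/mol or less; counted over the 44 pairs whose gap is called at B3LYP-D3(BJ)/def2-SVP: the same order at ωB97M-V/def2-TZVP in 39, the other order in none, too close to call in 5; this pair is one of those counted.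

Where a further pair of the class comes in, the gap at ωB97M-V/def2-TZVP is usually found within 0.8 kcal/mol of the gap at B3LYP-D3(BJ)/def2-SVP; a barrier by itself moves by 3.9 kcal/mol in the median, at least twice as far as a gap (0.3 kcal/mol); none of these numbers says how accurate either level is.

With 0.2 kcal/mol, the move of this pair's gap lies within the allowance of 0.8 kcal/mol; the 4-(trifluoromethyl)phenyl member has the lower barrier at B3LYP-D3(BJ)/def2-SVP and at ωB97M-V/def2-TZVP alike: the order holds.

How often such an estimate holds was counted on some computed cases of the class; for further cases it may hold less often.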